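`[NH:5]=[NH:1].C1CC1[CH:4]=[O:9]`

C4 carries one hydrogen and the cyclopropyl ring, and it is double-bonded to O9. N5 and N1 are double-bonded to each other, and each carries one hydrogen: H5 on N5, H1 on N1. The step as drawn is `[NH:5]=[NH:1].C1CC1[CH:4]=[O:9]>>C1CC1[CH2:4][OH:9].[N:5]#[N:1]`.

As drawn, from left to right, this step is a transfer of two hydrogens from cis-diimide to a carbonyl group.

Which bonds must change? H5-C4 and H1-O9 form, and H5-N5 and N1-H1 break. C4-O9 drops to a single bond, and N5-N1 rises to a triple bond.

What should these changes release? The forecaster reasoned that the formation of dinitrogen would drive the change. The forecaster thought that the new bonds to H5 and H1 would roughly balance the two broken at nitrogen. It reasoned that the extra nitrogen-nitrogen pi bond would outweigh the lost carbon-oxygen pi bond.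

What should they cost? The forecaster expected the cyclic arrangement to be geometrically comfortable. It reasoned that the polarity of the carbonyl would help, with a partly positive hydrogen heading for oxygen and a hydride-like one reaching carbon. It expected some polar stabilisation from that asymmetry. The forecaster argued that the bond reorganisation and the bringing together of two partners should still leave a hump at the saddle.

How high is the saddle point? For what follows, the level is ωB97M-V/def2-TZVP//B3LYP-D3(BJ)/def2-SVP in the gas phase and the energies are given in electronic energy, unless something else is named; a barrier is counted from the separated molecules. The calculation finds a barrier of 5.5 kcal/mol in electronic energy above the separated molecules at ωB97M-V/def2-TZVP//B3LYP-D3(BJ)/def2-SVP in the gas phase. As for the height, the blind forecast of 22.0 kcal/mol for the barrier in electronic energy above the separated molecules at ωB97M-V/def2-TZVP//B3LYP-D3(BJ)/def2-SVP in the gas phase came out 16.5 kcal/mol too high.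

What happens to that height in other kinds of energy? Zero-point energy brings a barrier of 4.5 kcal/mol in electronic energy with zero-point energy above the separated molecules at ωB97M-V/def2-TZVP//B3LYP-D3(BJ)/def2-SVP in the gas phase. Enthalpy comes next, with a barrier of 3.3 kcal/mol in enthalpy above the separated molecules at ωB97M-V/def2-TZVP//B3LYP-D3(BJ)/def2-SVP in the gas phase.

The free energy of activation is the difference in free energy between the saddle point and its starting point, the quantity that enters the rate constant. The harmonic treatment yields a barrier of 15.3 kcal/mol in free energy (harmonic, 1 atm) above the separated molecules at ωB97M-V/def2-TZVP//B3LYP-D3(BJ)/def2-SVP in the gas phase. The treatment of low modes after Grimme gives a barrier of 15.6 kcal/mol in free energy (low modes after Grimme, 1 atm) above the separated molecules at ωB97M-V/def2-TZVP//B3LYP-D3(BJ)/def2-SVP in the gas phase. A change of standard state brings a barrier of 13.4 kcal/mol in free energy (harmonic, 1 M) above the separated molecules at ωB97M-V/def2-TZVP//B3LYP-D3(BJ)/def2-SVP in the gas phase. With the low modes treated after Grimme, that standard state shows a barrier of 13.7 kcal/mol in free energy (low modes after Grimme, 1 M) above the separated molecules at ωB97M-V/def2-TZVP//B3LYP-D3(BJ)/def2-SVP in the gas phase.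

From where is the climb counted? The two partners can be taken apart, or as the complex that they form. From that complex the calculation has a barrier of 12.5 kcal/mol in electronic energy above the complex of the two partners at ωB97M-V/def2-TZVP//B3LYP-D3(BJ)/def2-SVP in the gas phase. In free energy the same zero yields a barrier of 11.4 kcal/mol in free energy (low modes after Grimme, 1 atm) above the complex of the two partners at ωB97M-V/def2-TZVP//B3LYP-D3(BJ)/def2-SVP in the gas phase. The level of the geometries has a count of its own for these two zeros. Counted from the complex of the two partners the barrier in electronic energy at B3LYP-D3(BJ)/def2-SVP in the gas phase is 9.6 kcal/mol higher than counted from the separated molecules. One caution: in a basis of this size each partner borrows the other's basis functions once the two are close, which lowers the complex and the transition state by a few kcal/mol against the separated molecules (basis-set superposition).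

Where does the step lead? The path closes with a reaction energy in electronic energy between the minima at the two ends of the path at ωB97M-V/def2-TZVP//B3LYP-D3(BJ)/def2-SVP in the gas phase that comes to -60.2 kcal/mol. The level of the geometries shows a reaction energy in electronic energy between the minima at the two ends of the path at B3LYP-D3(BJ)/def2-SVP in the gas phase that comes to -53.7 kcal/mol. The step has a reaction energy in electronic energy between the separate, relaxed molecules of the two sides at ωB97M-V/def2-TZVP//B3LYP-D3(BJ)/def2-SVP in the gas phase that comes to -67.0 kcal/mol. The blind forecast of -55.0 kcal/mol for the reaction energy in electronic energy between the separate, relaxed molecules of the two sides at ωB97M-V/def2-TZVP//B3LYP-D3(BJ)/def2-SVP in the gas phase came out 12.0 kcal/mol too high.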